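Which bonds have to be made and broken in `FC(F)(F)O[C:4]1=[CH:8][C@@H:6]2O[C@H:1]1[CH:5]=[CH:9]2>>FC(F)(F)O[c:4]1[cH:8][cH:6]o[cH:1]1.[CH:9]#[CH:5]`?

C6-C9 and C1-C5 have to break. The step drawn here, read from left to right, is a retro-Diels-Alder loss of an alkyne from a 7-oxanorbornadiene to a furan. The reactant, `FC(F)(F)O[C:4]1=[CH:8][C@H:6]2[CH:9]=[CH:5][C@@H:1]1O2`, holds a six-membered carbon ring bridged by a single oxygen atom. That oxygen joins C1 to C6. Each of these two carbons carries one hydrogen, and each is bonded to C5 or C9 across a bond that breaks: C1 to C5, C6 to C9. C5 and C9 each carry one hydrogen and are double-bonded to each other. On the other side of the ring, C4 and C8 are double-bonded to each other; C8 carries one hydrogen, and C4, a neighbour of C1, carries the trifluoromethoxy group through its oxygen. On the product side stand two molecules. The larger, `FC(F)(F)O[c:4]1[cH:8][cH:6]o[cH:1]1`, is a five-membered ring of the bridging oxygen with C1, C4, C8 and C6. The other, `[CH:9]#[CH:5]`, is acetylene, built from C5 and C9. No pair of atoms that stood apart in the reactant becomes bonded. What is new lies between neighbours: C5-C9 rises to a triple bond, C6-C8 and C4-C1 each rise to a double bond, and C8-C4 drops to a single bond.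

By reaction energy is meant the difference between the separate, relaxed molecules of the two sides; one set of geometries, optimised at B3LYP-D3(BJ)/def2-SVP, serves both levels; all energies are electronic energies in the gas phase. For this step the calculation gives a reaction energy of 16.3 kcal/mol at B3LYP-D3(BJ)/def2-SVP and of 11.9 kcal/mol at B3LYP-D3(BJ)/def2-TZVP; that is a shift of -4.4 kcal/mol. Among the 242 steps counted for this class, the same change of level shifts the reaction energy by -4.5 kcal/mol in the median, by -6.1 kcal/mol to -3.8 kcal/mol in eight of ten; this step, one of those counted, lies inside that span. Given a further step of the class, take 4.5 kcal/mol off its reaction energy at B3LYP-D3(BJ)/def2-SVP to estimate the one at B3LYP-D3(BJ)/def2-TZVP, usually to within 1.6 kcal/mol, as far as that span reaches from the median; that margin is on the change of level alone. This step by the rule: 16.3 kcal/mol less 4.5 kcal/mol comes to 11.8 kcal/mol; at B3LYP-D3(BJ)/def2-TZVP the calculation gives 11.9 kcal/mol; 0.1 kcal/mol apart, inside the margin.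

How often such an estimate holds was counted on some computed cases of the class; for further cases it may hold less often.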